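Bonds to make and break, labels as in `CC(=O)[C:4](C)=[N+:6]=[N-:1].N#C[C:3]#[C:8]C#N>>CC(=O)[C@:4]1(C)[N:6]=[N:1][C:8](C#N)=[C:3]1C#N`: C4-C3 and N1-C8 form, and no bond breaks outright. The step drawn here, read from left to right, is a 1,3-dipolar cycloaddition of a diazo compound to an alkyne.

The diazo partner is `CC(=O)[C:4](C)=[N+:6]=[N-:1]`. Its chain of three reacting atoms runs C4, N6, N1, with a formal plus charge on N6 and a formal minus charge on N1. C4 is the diazo carbon: beyond its double bond to N6 it carries a methyl group and an acetyl group, and it bears no hydrogen. The alkyne is `N#C[C:3]#[C:8]C#N`, dicyanoacetylene. C3 and C8 are joined by the triple bond, and each carries one cyano group. The molecule reads the same from either end, so C3 and C8 are equivalent as drawn.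

C4-C3 is the new bond from the diazo carbon to one alkyne carbon. N1-C8 is the new bond from the terminal nitrogen to the other alkyne carbon. C4-N6 drops to a single bond. C3-C8 drops to a double bond. N6-N1 is drawn as a double bond on both sides of the arrow, so the drawing shows no change there. At the saddle point the reacting atoms form a ring of five atoms, and the acetyl carbonyl group is s-cis to the reacting C4-N6 double bond.

The product is `CC(=O)[C@:4]1(C)[N:6]=[N:1][C:8](C#N)=[C:3]1C#N`. New in it is a five-membered ring of C4, N6, N1, C8 and C3, and the formal charges are gone. C4 is now a stereocentre, drawn as one configuration, bearing the methyl group, the acetyl group, N6 and C3, while C3 and C8 each hold a cyano group on the ring double bond.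

Counted from the separated molecules: electronic energies, gas phase, geometries from B3LYP-D3(BJ)/def2-SVP throughout. 12.6 kcal/mol at M06-2X/def2-TZVP, 10.6 kcal/mol at ωB97M-V/def2-TZVP: this step's barrier moves by -2.0 kcal/mol between the two. Over 226 steps of the class, computed alike, that change has a median of -1.9 kcal/mol; its middle eight tenths run from -2.4 kcal/mol to -1.4 kcal/mol: this step lies inside that span. In eight of ten or more of these steps the class's median, added to the barrier at M06-2X/def2-TZVP, gave the barrier at ωB97M-V/def2-TZVP to within 0.5 kcal/mol: on a next step of the class computed alike allow for that much. This step's own sum, 10.7 kcal/mol, misses its barrier at ωB97M-V/def2-TZVP by 0.1 kcal/mol: within the allowance.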